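`CO[C:3](=[S:1])[O:5][c:6]1ccc(-c2cccc(Cl)c2)cc1`

On the thiocarbonyl carbon C3 of the reaction `CO[C:3](=[S:1])[O:5][c:6]1ccc(-c2cccc(Cl)c2)cc1>>CO[C:3]([S:1][c:6]1ccc(-c2cccc(Cl)c2)cc1)=[O:5]` sit a methoxy group, the doubly bonded sulfur S1 and the singly bonded oxygen O5, and O5 joins C3 to the aryl carbon C6. As drawn, from left to right, this step is a 1,3 shift of an aryl group from oxygen to sulfur in O-aryl thiono compounds. C6 belongs to a benzene ring and bears no hydrogen; the two ring carbons next to it each bear a hydrogen atom. Para to C6 that ring carries a second benzene ring through a single carbon-carbon bond, and the second ring has one chlorine atom meta to that link. Reactant and product are neutral isomers, and no atom in either is drawn with a formal charge. In the reactant S1 stands three bonds from C6, along the chain S1, C3, O5, C6. The group that migrates is the whole biaryl unit, both rings and the chlorine atom, attached through C6. C6-O5 breaks and C6-S1 forms, so S1 now bears both C3 and C6. C3-S1 drops to a single bond and O5-C3 rises to a double bond, which leaves O5 a carbonyl oxygen bonded to C3 alone. Both barriers are electronic energies in the gas phase, counted from the reactant at its lowest located minimum, on geometries from B3LYP-D3(BJ)/def2-SVP. -2.4 kcal/mol: by so much this step's barrier moves from M06-2X/def2-TZVP, 47.5 kcal/mol, to ωB97M-V/def2-TZVP, 45.1 kcal/mol. In its class the 253 steps computed alike have a median move of -2.6 kcal/mol; eight of ten of those steps lie between -2.8 kcal/mol and -2.4 kcal/mol: this step lies at the upper edge of that span. The ωB97M-V/def2-TZVP barrier of a next step computed alike is estimated from its M06-2X/def2-TZVP barrier by adding the class's median, and 0.2 kcal/mol is the allowance: eight of ten or more of the steps counted came within the allowance. By themselves this step's two barriers differ by 2.4 kcal/mol; the class's median added gives a sum of 44.9 kcal/mol, 0.2 kcal/mol away: within the allowance. The 253 steps counted include this step.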